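What do the four paths have in common? Each begins from the same two molecules, `C/[N+:7]([CH2-:3])=[CH:4]/[C:9](C)=O` and `C[Se][CH:5]=[CH2:10]`. In the first, C3 is a methylene end with a formal negative charge, N7 carries the formal positive charge and a double bond to C4, and C4 bears the acetyl group through C9. In the second, C5 carries the methylselenyl group and C10 is a methylene end. Every product as drawn holds a five-membered ring with one nitrogen in it. On every path two bonds form, and C5-C10 and C4-N7 each drop to a single bond.

Where, then, is the fork? It lies in which end meets which carbon. On the substituted carbons bonded paths, C4-C5 and C3-C10 form, as in `C/[N+:7]([CH2-:3])=[CH:4]/[C:9](C)=O.C[Se][CH:5]=[CH2:10]>>C[Se][C@H:5]1[C@@H:4]([C:9](C)=O)[N:7](C)[CH2:3][CH2:10]1`. On the substituted carbons apart paths, C4-C10 and C3-C5 form, as in `C/[N+:7]([CH2-:3])=[CH:4]/[C:9](C)=[O:2].C[Se][CH:5]=[CH2:10]>>C[Se][C@@H:5]1[CH2:3][N:7](C)[C@H:4]([C:9](C)=[O:2])[CH2:10]1`. Each of these two pairings goes by two names, exo and endo, and in all four transition states the acetyl carbonyl group is s-cis to the reacting C4-N7 double bond. The exo substituted carbons bonded path leads to `C[Se][C@@H]1CCN(C)[C@@H]1C(C)=O` and the endo substituted carbons bonded path to `C[Se][C@H]1CCN(C)[C@@H]1C(C)=O`. The exo substituted carbons apart path leads to `C[Se][C@H]1C[C@@H](C(C)=O)N(C)C1` and the endo substituted carbons apart path to `C[Se][C@H]1C[C@H](C(C)=O)N(C)C1`.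

A sceptic needs three things here. How far apart do the joining atoms stand at each saddle point? How high is each barrier? Can the paths be told apart at all, once the heights are known?

Distances and charges come into this, and they need a convention: bond orders are Wiberg bond orders in the IAO basis and charges are IAO charges, at B3LYP-D3(BJ)/def2-SVP. Take the exo substituted carbons bonded path. The calculation finds 2.86 Å for C4-C5 and 2.08 Å for C3-C10 at the transition state of the exo substituted carbons bonded path. Its partner in the other pairing, the exo substituted carbons apart path, comes with 2.48 Å for C4-C10 and 2.19 Å for C3-C5 at the transition state of the exo substituted carbons apart path. Now the endo paths. The optimised structure of the endo substituted carbons bonded path has 2.55 Å for C4-C5 and 2.21 Å for C3-C10 at the transition state of the endo substituted carbons bonded path. The endo substituted carbons apart path shows 2.42 Å for C4-C10 and 2.28 Å for C3-C5 at the transition state of the endo substituted carbons apart path.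

Distances give no heights, and for those a convention is needed as well: energies are given in electronic energy at ωB97M-V/def2-TZVP//B3LYP-D3(BJ)/def2-SVP in the gas phase, unless something else is named, and a barrier is counted from the separated molecules. How high, then, does each path stand? In rising order of the barrier in electronic energy above the separated molecules at ωB97M-V/def2-TZVP//B3LYP-D3(BJ)/def2-SVP in the gas phase: the endo substituted carbons bonded path, 2.9 kcal/mol, and the endo substituted carbons apart path, 3.7 kcal/mol, about the same; the exo substituted carbons bonded path, 5.4 kcal/mol, and the exo substituted carbons apart path, 5.6 kcal/mol, about the same.

Can the two endo paths be separated? The barrier in electronic energy above the separated molecules at ωB97M-V/def2-TZVP//B3LYP-D3(BJ)/def2-SVP in the gas phase of the endo substituted carbons apart path and that of the endo substituted carbons bonded path lie 0.8 kcal/mol apart, which counts as about the same. For the verdict, the endo substituted carbons bonded path and the endo substituted carbons apart path lie too close to name a winner. What stands between the endo substituted carbons bonded path and each exo path? The barrier in electronic energy above the separated molecules at ωB97M-V/def2-TZVP//B3LYP-D3(BJ)/def2-SVP in the gas phase of the endo substituted carbons bonded path lies 2.5 kcal/mol below that of the exo substituted carbons bonded path. In the computed barriers of the other pairing, the barrier in electronic energy above the separated molecules at ωB97M-V/def2-TZVP//B3LYP-D3(BJ)/def2-SVP in the gas phase of the endo substituted carbons bonded path lies 2.7 kcal/mol below that of the exo substituted carbons apart path.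

What can be said of the transition states themselves? How far along the path do they stand? The transition state is early in all four paths. And within a single structure, how do the two new bonds compare? For the one path with an answer, at the transition state of the exo substituted carbons bonded path, C4-C5 is less advanced than C3-C10.

Do the charges set the structures apart? Begin at C4, the atom with the acetyl group: in rising order of the charge on C4 at the transition state: the exo substituted carbons bonded path, -0.22 e; the endo substituted carbons bonded path, -0.18 e, and the endo substituted carbons apart path, -0.17 e, and the exo substituted carbons apart path, -0.17 e, about the same. At the other end of the same molecule, the calculation sets a charge of -0.18 e on C3 at the transition state of the exo substituted carbons bonded path beside a charge of -0.20 e on C3 at the transition state of the endo substituted carbons bonded path. On the apart paths, the same end shows a charge of -0.18 e on C3 at the transition state of the exo substituted carbons apart path beside a charge of -0.20 e on C3 at the transition state of the endo substituted carbons apart path.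

What does each path release once the ring has closed? The exo substituted carbons bonded path has a reaction energy of -56.4 kcal/mol in electronic energy between the separate, relaxed molecules of the two sides at ωB97M-V/def2-TZVP//B3LYP-D3(BJ)/def2-SVP in the gas phase on the exo substituted carbons bonded path. The exo substituted carbons apart path has a reaction energy of -55.1 kcal/mol in electronic energy between the separate, relaxed molecules of the two sides at ωB97M-V/def2-TZVP//B3LYP-D3(BJ)/def2-SVP in the gas phase on the exo substituted carbons apart path. The endo substituted carbons bonded path has a reaction energy of -55.3 kcal/mol in electronic energy between the separate, relaxed molecules of the two sides at ωB97M-V/def2-TZVP//B3LYP-D3(BJ)/def2-SVP in the gas phase on the endo substituted carbons bonded path. The endo substituted carbons apart path has a reaction energy of -56.3 kcal/mol in electronic energy between the separate, relaxed molecules of the two sides at ωB97M-V/def2-TZVP//B3LYP-D3(BJ)/def2-SVP in the gas phase on the endo substituted carbons apart path.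

One question is left: what does the method behind the geometries give for the same barriers? The exo substituted carbons bonded path shows a barrier on the exo substituted carbons bonded path of -1.2 kcal/mol in electronic energy above the separated molecules at B3LYP-D3(BJ)/def2-SVP in the gas phase. The exo substituted carbons apart path shows a barrier on the exo substituted carbons apart path of 0.9 kcal/mol in electronic energy above the separated molecules at B3LYP-D3(BJ)/def2-SVP in the gas phase. The endo substituted carbons bonded path shows a barrier on the endo substituted carbons bonded path of -1.2 kcal/mol in electronic energy above the separated molecules at B3LYP-D3(BJ)/def2-SVP in the gas phase. The endo substituted carbons apart path shows a barrier on the endo substituted carbons apart path of 0.3 kcal/mol in electronic energy above the separated molecules at B3LYP-D3(BJ)/def2-SVP in the gas phase.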